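The bonds to be made and broken are read from the labelled reaction: `N#C[C:1]([CH:9]=[CH2:2])=[CH2:8].CN(C)C(=O)[C:6]#[CH:7]>>CN(C)C(=O)[C:6]1=[CH:7][CH2:2][CH:9]=[C:1](C#N)[CH2:8]1`. The step drawn here, read from left to right, is a Diels-Alder reaction with an alkyne as the dienophile. Turning an acyl group about its bond to the alkyne carbon can give more than one saddle point, and only one of them is given here, so its barrier is not shown to be the lowest; a check of eight reactions of amide, aldehyde, trifluoromethyl ketone and diester alkynes (b3lyp-d3bj with def2-svp, up to five starts each) found two to four, the two lowest about the same in height on six, close on two. Two new carbon-carbon single bonds appear on the product side: C2-C7 forms between a methylene end of the diene and the alkyne carbon that bears hydrogen, and C8-C6 forms between the other methylene end and the alkyne carbon that bears the amide. The left side holds two molecules. The diene is a butadiene with a cyano group on C1; its chain runs C8, C1, C9, C2, and C9 bears one hydrogen. The alkyne has one hydrogen on C7 and, on C6, a dimethylamide group attached through its carbonyl carbon. C1-C8 drops to a single bond, C2-C9 drops to a single bond, and C9-C1 rises to a double bond. C7-C6, a triple bond in the alkyne, is a double bond in the product. No pair of atoms bonded in the reactants is parted in the product. The right side is one molecule, a ring of six carbons in the order C6, C7, C2, C9, C1, C8, with C2 and C8 as its two methylene carbons, each standing between the two ring double bonds. C8 has C1, with the cyano group, on one side and C6, with the dimethylamide group, on the other. All energies are electronic energies in the gas phase; both levels are run on one set of geometries, from B3LYP-D3(BJ)/def2-SVP; a reaction energy is the difference between the separate, relaxed molecules of the two sides. At B3LYP-D3(BJ)/def2-SVP this step's reaction energy is -69.0 kcal/mol; at B3LYP-D3(BJ)/def2-TZVP it is -61.0 kcal/mol; that is a shift of +8.0 kcal/mol. In this class, with 393 steps counted, the shift has a median of +7.1 kcal/mol, eight of ten from +5.3 kcal/mol to +9.3 kcal/mol; this step, not one of those counted, lies inside that span. As to a further step of the class, the class's rule gives that step's reaction energy at B3LYP-D3(BJ)/def2-TZVP as the one at B3LYP-D3(BJ)/def2-SVP plus 7.1 kcal/mol, give or take 2.2 kcal/mol, that span's farthest reach from its median; what the margin covers is the shift's spread among the counted steps, not the error of either level. Worked on this step, -69.0 kcal/mol plus 7.1 kcal/mol makes -61.9 kcal/mol; the value computed at B3LYP-D3(BJ)/def2-TZVP is -61.0 kcal/mol; the difference, 0.9 kcal/mol, is inside the margin; without the median shift the two values lie 8.0 kcal/mol apart.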